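Bonds to make and break in this step, by label: `N[c:6]1o[cH:1][c:3](O)[c:8]1N>>N[C@:6]12O[C@H:1]1[C:3](O)=[C:8]2N`. By its class are meant the steps of two public data sets, computed anew, that share its pattern of bonds formed, broken and changed in order between the same elements. C6-C1 forms, and that is the one new bond; no bond breaks outright. C6-C8 drops to a single bond, C3-C1 drops to a single bond, and C3-C8 rises to a double bond. Note to self: keep this straight by writing out the reactant with localised double bonds. It is a neutral furan, a five-membered ring; going round from C6, the ring atoms are C8, C3, C1 and the ring oxygen, which closes back to C6. In that drawing the double bonds stand at C6-C8 and C3-C1, with C3-C8 single between them. Now the substituents. C6 bears an amino group, C8 bears a second amino group, C3 bears a hydroxy group, and C1 bears the ring's one hydrogen. The two carbons that have to bond, C6 and C1, are both attached to the ring oxygen and are not bonded to each other in the reactant. No atom enters or leaves, no hydrogen changes place, and every substituent stays on its carbon, so this is an isomerisation within one molecule. The product is bicyclic and neutral: the new C6-C1 bond is shared by a three-membered ring, closed through the oxygen, and a four-membered ring of C6, C8, C3 and C1. C6 and C1 are now drawn as stereocentres, and the remaining double bond carries the hydroxy group and the second amino group. Barriers from the minimum at the reactant end of the path, in electronic energy, in the gas phase, on geometries optimised at B3LYP-D3(BJ)/def2-SVP. This step's barrier reads 76.7 kcal/mol at M06-2X/def2-TZVP and 76.1 kcal/mol at ωB97M-V/def2-TZVP, a move by -0.6 kcal/mol. Among the 59 steps of its class computed alike the median move is -1.2 kcal/mol; between -2.1 kcal/mol and -0.6 kcal/mol lie eight of ten: this step lies at the upper edge of that span. For a next step of this class computed alike: add the class's median to the barrier at M06-2X/def2-TZVP and allow for 0.9 kcal/mol: in eight of ten or more of these steps the sum lay that near the barrier at ωB97M-V/def2-TZVP. For this step the sum is 75.5 kcal/mol and the barrier at ωB97M-V/def2-TZVP 76.1 kcal/mol: 0.6 kcal/mol apart, within the allowance; taken as it is, the barrier at M06-2X/def2-TZVP misses that at ωB97M-V/def2-TZVP by 0.6 kcal/mol; this step is itself among the 59 steps counted.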